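What does each atom around the reacting centre carry in this step, and which bonds are new on the product side?

Look at the drawing, `C[N+:7](C)(C)[N-:2][C:4](=[O:3])[CH:6]1CCC1>>C[N:7](C)C.C1C[CH:6]([N:2]=[C:4]=[O:3])C1`: on the reactant side N7 carries three methyl groups and a formal positive charge, and its neighbour N2 carries a formal negative charge and the acyl carbon C4. The step drawn here, read from left to right, is a Curtius-type rearrangement of an N-acyl aminimide, the carbon group passing from the acyl carbon to nitrogen as the tertiary amine leaves.

C4 carries O3 as its carbonyl oxygen, and its remaining neighbour is C6, a carbon of the cyclobutane ring. C6 bears one hydrogen and two ring methylene groups. Both formal charges lie within this one neutral molecule. The product side holds two uncharged molecules. One is trimethylamine, `C[N:7](C)C`, with N7 bonded to three methyl groups alone. The other is cyclobutyl isocyanate, `[O:3]=[C:4]=[N:2][CH:6]1CCC1`, in which N2 is joined to the ring at C6 and doubly bonded to C4, and C4 is doubly bonded to O3. Between these two sides, C6-N2 is the new bond, while C6-C4 and N2-N7 are gone. C4-N2 rises to a double bond.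

Reaction energies are differences between the separate, relaxed molecules of the two sides; electronic energies in the gas phase are used throughout; the two levels differ in how the energy is computed, not in the structures: the geometries are those of B3LYP-D3(BJ)/def2-SVP. For this step the calculation gives a reaction energy of -26.4 kcal/mol at B3LYP/def2-SVP and of -19.1 kcal/mol at B3LYP-D3(BJ)/def2-SVP, a shift of +7.3 kcal/mol. Over 33 counted steps of this class, shifts run from +7.3 kcal/mol to +8.0 kcal/mol in eight cases of ten, with a median of +7.6 kcal/mol; this step is among those counted and lies at the lower end of that span. On a further step of the class, the class's rule gives that step's reaction energy at B3LYP-D3(BJ)/def2-SVP as the one at B3LYP/def2-SVP plus 7.6 kcal/mol, usually to within 0.4 kcal/mol, as far as that span reaches from the median; the margin is on the shift between the two levels alone, not on how accurate either level is. Worked on this step, -26.4 kcal/mol plus 7.6 kcal/mol makes -18.8 kcal/mol; the value computed at B3LYP-D3(BJ)/def2-SVP is -19.1 kcal/mol, 0.3 kcal/mol away, inside the margin; taken over unchanged, the value at B3LYP/def2-SVP would lie 7.3 kcal/mol from the one at B3LYP-D3(BJ)/def2-SVP.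

How often such an estimate holds was counted on some computed cases of the class; for further cases it may hold less often.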